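How far does the barrier of a step like this one depend on the level of calculation, and what margin do I allow on the next such step?

Begin with the groups as drawn in `[H]/[N:4]=[C:7]1/CO[C@H:9](C)[O:8]1>>C[C@H:9]1OC[C:7](=[O:8])[NH:4]1`: C9 bears a methyl group and a hydrogen, C7 bears a ring methylene group, and N4 bears one hydrogen. In this step, as in every member of its class, a carbon-nitrogen bond forms, a carbon-oxygen bond breaks, a carbon-oxygen single bond becomes a double bond and a carbon-nitrogen double bond becomes a single bond; the members are steps that start from one molecule, all from two public data sets and recomputed here. Of a structure only the changing bonds, and which of them have an atom in common, decide on membership; 9 non-hydrogen atoms is the largest member's size.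

The reactant is a five-membered ring made of C7, O8, C9, a second oxygen and the methylene carbon. C9 stands between the two ring oxygens, and C7 is joined to O8 in the ring and doubly bonded to N4, an imine nitrogen outside the ring. In the step, C9-O8 breaks and C9-N4 forms, while C7-O8 rises to a double bond and C7-N4 drops to a single bond. The reacting atoms C7, O8, C9 and N4 form a ring of four atoms at the saddle point. The new five-membered ring of the product holds N4 between C7 and C9, and O8 now stands outside that ring as the carbonyl oxygen on C7. The product is a ring amide.

Gas phase, electronic energies, barriers from the minimum at the reactant end of the path; the geometries come from B3LYP-D3(BJ)/def2-SVP. At B3LYP-D3(BJ)/def2-SVP this step's barrier is 57.3 kcal/mol, at ωB97M-V/def2-TZVP 57.5 kcal/mol: a move by +0.2 kcal/mol. Over 50 steps of the class, computed alike, that change has a median of +1.5 kcal/mol; its middle eight tenths run from +0.1 kcal/mol to +4.7 kcal/mol: this step lies inside that span. The class's median move, +1.5 kcal/mol, is smaller than the allowance, so it is the allowance that counts; the barrier at ωB97M-V/def2-TZVP of a next step computed alike is estimated by its barrier at B3LYP-D3(BJ)/def2-SVP with the class's median added, give or take 3.2 kcal/mol: eight of ten or more of the counted steps lay inside. Left as it stands, this step's 57.3 kcal/mol at B3LYP-D3(BJ)/def2-SVP lies 0.2 kcal/mol from its barrier at ωB97M-V/def2-TZVP; the class's median added gives a sum of 58.8 kcal/mol, 1.3 kcal/mol away: within the allowance; here the barrier at B3LYP-D3(BJ)/def2-SVP taken as it is lies nearer than the sum. This step is itself among the 50 steps counted.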